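The bonds that have to be made and broken here are named by the labels on the reacting atoms in the reaction as drawn: `CO[C:3]1=[C:6](F)[CH2:9][O:2][C:1](=O)[CH2:7]1>>CO[C:3]([C:6](F)=[CH2:9])=[CH2:7].O=[C:1]=[O:2]`. As drawn, from left to right, this step is a retro-hetero-Diels-Alder loss of carbon dioxide from a 3,6-dihydro-2-pyranone to a diene.

The reactant, `CO[C:3]1=[C:6](F)[CH2:9][O:2][C:1](=O)[CH2:7]1`, is a six-membered ring of five carbons and one oxygen, O2. The ring runs C3, C6, C9, O2, C1, C7 and back to C3. Its one carbon-carbon double bond lies between C3 and C6. C3 carries a methoxy group and C6 carries a fluorine atom; neither end of that double bond bears hydrogen. C9 and C7 are methylene groups, C9 joined to O2 and C7 joined to C1. C1 is the carbonyl carbon of a cyclic ester: it bears an oxygen outside the ring by a double bond and is singly bonded to O2 within the ring.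

Two single bonds of the ring break: C7-C1 and C9-O2. The ring bonds between them all change order. On the short side, O2-C1 rises to a double bond, and C1 now bears two doubly bonded oxygens in carbon dioxide, `O=C=O`. On the long side, C7-C3 rises to a double bond, C6-C9 rises to a double bond, and C3-C6 drops to a single bond. The open-chain diene `[CH2:9]=[C:6](F)[C:3](=[CH2:7])OC` has methylene ends at C7 and C9, with the methoxy group on C3 and the fluorine atom on C6. Neither product contains a ring.

B3LYP-D3(BJ)/def2-SVP, gas phase, for energies, geometries and harmonic frequencies alike; in this class one molecule passes through the saddle point, and both barriers count from the reactant at its lowest located minimum. Added here is the change in zero-point energy, the energy that a molecule's vibrations keep even at absolute zero. The barrier goes from 33.3 kcal/mol in electronic energy to 31.4 kcal/mol with zero-point energy: by -1.9 kcal/mol. 491 reactions of the class are counted: their median correction is -2.5 kcal/mol, and four of five run from -2.8 kcal/mol to -2.1 kcal/mol. A margin of 0.4 kcal/mol around the electronic barrier less 2.5 kcal/mol took in at least four in five of these reactions: keep it for a further reaction. 33.3 kcal/mol less 2.5 kcal/mol leaves 30.8 kcal/mol; computed: 31.4 kcal/mol; the gap, 0.6 kcal/mol, lies outside the margin.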